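`N#Cc1cccc(-c2ccc[c:6]([N:5]=[N+:1]=[N-:9])[n:3]2)c1>>N#Cc1cccc(-c2ccc[c:6]3[n:5][n:1][n:9][n:3]23)c1`

`c1cc(-c2ccoc2)[n:3][c:6]([N:5]=[N+:1]=[N-:9])c1>>c1cc(-c2ccoc2)[n:3]2[n:9][n:1][n:5][c:6]2c1`

The two reactions drawn here belong to one class: read from left to right, each is an azide-tetrazole ring closure.

The single change between the two structures is one aryl group on the pyridine ring: the 3-cyanophenyl member carries a benzene ring with a cyano group at its meta position, and the 3-furyl member carries a furan ring joined through a carbon that has no bond to the ring oxygen. Each reactant is a pyridine with two substituents, one on each of the two ring carbons bonded to the ring nitrogen N3. One of these carbons is C6, which bears the azide chain: N5 is attached to C6, N1 is the central atom, and N9 is the free end. The other carbon has no label and bears the changed group, so that group sits next to N3, an atom that gains a bond. In both reactions the new bond is N3-N9, and no bond breaks as drawn. N3-N9 closes a five-membered ring of C6, N5, N1, N9 and N3. C6-N5 is drawn as a single bond in the reactant and N1-N9 as a double bond; in the product both belong to the new ring. Each product is a tetrazole ring fused to the pyridine ring, with C6 and N3 shared between the two rings and the aryl group on the carbon bonded to N3.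

Two barriers that lie 1.0 kcal/mol or less apart count as too close to call; the energies in both media rest on the geometries optimised in the gas phase; every barrier below is an electronic energy at B3LYP-D3(BJ)/def2-SVP; the two barriers have one kind of zero: the reactant at its lowest located minimum. In the gas phase the barrier is 21.3 kcal/mol for the 3-cyanophenyl member and 19.6 kcal/mol for the 3-furyl member, a gap of 1.7 kcal/mol with the 3-furyl member as the lower. The barriers in a conductor-like polarizable continuum model of acetonitrile are 19.8 kcal/mol for the 3-cyanophenyl member and 18.7 kcal/mol for the 3-furyl member; the 3-furyl member's is the lower by 1.1 kcal/mol. Between the gas phase and the conductor-like model of acetonitrile the two barriers move by -1.5 kcal/mol (the 3-cyanophenyl member) and -0.9 kcal/mol (the 3-furyl member); the 3-furyl member's barrier less the 3-cyanophenyl member's makes a gap of -1.7 kcal/mol before the change and of -1.1 kcal/mol after, a move of 0.6 kcal/mol. Across 424 counted pairs of 368 reactions in this class, a single barrier moves by a median of 1.0 kcal/mol, the gap of a pair by a median of 0.3 kcal/mol, signs left aside; eight of ten gaps keep within 0.5 kcal/mol; of the 82 pairs whose gap is called in the gas phase, the order is kept in the conductor-like model of acetonitrile by 59, turned round by none and too close to call for 23; this pair is one of those counted. If a further pair of this class is in question, take the gap in the gas phase as the estimate of the gap in the conductor-like model of acetonitrile, usually to within 0.5 kcal/mol; a single barrier is another matter: its median move, 1.0 kcal/mol, is at least twice the gap's, 0.3 kcal/mol; how true the continuum model is lies outside these numbers. This pair's gap moves by 0.6 kcal/mol, beyond the 0.5 kcal/mol that eight of ten keep; the 3-furyl member has the lower barrier in the gas phase and in the conductor-like model of acetonitrile alike: the order holds.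

How often such an estimate holds was counted on some computed cases of the class; for further cases it may hold less often.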